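Student: In this step, which atoms join up, and how far can I carry what the calculation says over to a further step of its kind?

Tutor: Start with the groups at the reacting atoms, in the reaction as drawn: `FC(F)(F)[C:7]#[N+:6][S-:4].C[C:1](c1ncco1)=[O:9]>>C[C@:1]1(c2ncco2)[S:4][N:6]=[C:7](C(F)(F)F)[O:9]1`. The first molecule, `FC(F)(F)[C:7]#[N+:6][S-:4]`, carries the trifluoromethyl group on C7. C7 is triple-bonded to N6, which bears a formal positive charge, and N6 is bonded to S4, the end atom, which bears a formal negative charge. The second molecule, `C[C:1](=[O:9])c1ncco1`, is a ketone: its carbonyl carbon C1 carries a methyl group and an oxazole ring, attached through the ring carbon that stands between the ring nitrogen and the ring oxygen, and O9 is double-bonded to C1. The step drawn here, read from left to right, is a 1,3-dipolar cycloaddition of a nitrile sulfide to a carbonyl group. The product side holds one molecule, `C[C@@:1]1(c2ncco2)[O:9][C:7](C(F)(F)F)=[N:6][S:4]1`, with a new five-membered ring of two carbons, one nitrogen, one oxygen and one sulfur. Two bonds form: C7-O9 joins the nitrile carbon to the carbonyl oxygen, and S4-C1 joins the end sulfur to the carbonyl carbon. C7-N6 drops to a double bond, and O9-C1 drops to a single bond. No drawn bond is gone. The formal charges on N6 and S4 have no counterpart in the product. C1 now carries four different groups, namely the methyl group, the oxazole ring, S4 and O9, and the product is drawn as one enantiomer at this stereocentre. C7 carries the trifluoromethyl group, O9 and N6. Electronic energies in the gas phase are used throughout; a reaction energy is the difference between the separate, relaxed molecules of the two sides; only the level of the energy changes: the geometries are those of B3LYP-D3(BJ)/def2-SVP. From B3LYP/def2-SVP to B3LYP-D3(BJ)/def2-SVP this step's reaction energy goes from -27.6 kcal/mol to -35.0 kcal/mol: the reaction energy shifts by -7.4 kcal/mol. In this class, with 63 steps counted, the same change of level shifts the reaction energy by -7.3 kcal/mol in the median, by -9.4 kcal/mol to -5.6 kcal/mol in eight of ten; this step, one of those counted, lies inside that span. As to a further step of the class, take 7.3 kcal/mol off its reaction energy at B3LYP/def2-SVP to estimate the one at B3LYP-D3(BJ)/def2-SVP, allowing 2.1 kcal/mol (how far the span above reaches from its median); what the margin covers is the shift's spread among the counted steps, not the error of either level. Applied to this step, the rule turns -27.6 kcal/mol into -34.9 kcal/mol (less 7.3 kcal/mol), against -35.0 kcal/mol at B3LYP-D3(BJ)/def2-SVP, a gap of 0.1 kcal/mol, inside the margin. This step's reaction energy is better taken from ωB97M-V/def2-TZVP, which on the same geometries gives -44.4 kcal/mol.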